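Start at the board with the alkene, `C/[CH:7]=[CH:4]/CC#N`. C7 carries a methyl group, and C4 carries a methylene that leads on to the cyano group. Now look at its partner, the peracid `Clc1ccc([C:2](=[O:6])[O:5][OH:1])cc1`. O1 sits on O5 and carries H1, O5 is joined to the carbonyl carbon C2, and a chlorine stands para to C2 on the ring. You can write the whole step as `C/[CH:7]=[CH:4]/CC#N.Clc1ccc([C:2](=[O:6])[O:5][OH:1])cc1>>C[C@@H:7]1[C@@H:4](CC#N)[O:1]1.Clc1ccc([C:2]([OH:6])=[O:5])cc1`.

The step drawn here, read from left to right, is an epoxidation of an alkene by a peracid (the Prilezhaev reaction).

Which bonds must change? C7-O1 and C4-O1 form, so O1 closes a three-membered ring with C7 and C4. O1-O5 and O1-H1 break, and H1-O6 forms. C7-C4 drops to a single bond. On the acid side, O5-C2 rises to a double bond and C2-O6 drops to a single bond.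

How high should the barrier be? The forecaster reasoned that the methyl group would help a little. It thought the cyano group one methylene away would slightly reduce the nucleophilicity of the alkene. It reasoned that the chlorine would make the peracid somewhat more electrophilic. The forecaster concluded that the barrier would lie a bit above that of a simple internal alkene.

And the energy of the whole step? The forecaster reasoned that two strong carbon-oxygen single bonds would replace a weak oxygen-oxygen single bond and a carbon-carbon pi bond. It expected the three-membered ring to reduce that gain and still leave the step downhill.

Now turn to the calculation. For the numbers that come, energies are given in electronic energy at ωB97M-V/def2-TZVP//B3LYP-D3(BJ)/def2-SVP in the gas phase and a barrier is counted from the separated molecules, unless something else is named. The climb to the saddle point comes out as a barrier that comes to 22.6 kcal/mol above the separated molecules, in electronic energy at ωB97M-V/def2-TZVP//B3LYP-D3(BJ)/def2-SVP in the gas phase.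

The blind forecast of 15.0 kcal/mol for the barrier in electronic energy above the separated molecules at ωB97M-V/def2-TZVP//B3LYP-D3(BJ)/def2-SVP in the gas phase proved 7.6 kcal/mol too low.

What happens if you keep those geometries and change the method? The barrier in electronic energy above the separated molecules in the gas phase, always with the saddle point and the minima on both sides as optimised at B3LYP-D3(BJ)/def2-SVP, comes to 11.5 kcal/mol at B3LYP-D3(BJ)/def2-SVP, 13.8 kcal/mol at B3LYP/6-31G(d), 27.0 kcal/mol at M06-2X/def2-TZVP, 21.1 kcal/mol at ωB97X-D/def2-SVP and 22.6 kcal/mol at ωB97M-V/def2-TZVP.

How does each method compare with the one that made the geometries? Going from B3LYP-D3(BJ)/def2-SVP to B3LYP/6-31G(d)//B3LYP-D3(BJ)/def2-SVP, in electronic energy in the gas phase, raises the barrier, counted from the separated molecules, by 2.3 kcal/mol. Next, going from B3LYP-D3(BJ)/def2-SVP to ωB97X-D/def2-SVP//B3LYP-D3(BJ)/def2-SVP, in electronic energy in the gas phase, raises the barrier, counted from the separated molecules, by 9.6 kcal/mol. And going from B3LYP-D3(BJ)/def2-SVP to M06-2X/def2-TZVP//B3LYP-D3(BJ)/def2-SVP, in electronic energy in the gas phase, raises the barrier, counted from the separated molecules, by 15.5 kcal/mol.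

What about a surrounding medium? Take acetonitrile first. At B3LYP-D3(BJ)/def2-SVP, in electronic energy, a conductor-like polarizable continuum model of acetonitrile in place of the gas phase lowers the barrier, counted from the separated molecules, by 2.2 kcal/mol. At B3LYP-D3(BJ)/def2-SVP, in electronic energy, the SMD (solvation model based on density) continuum model of acetonitrile in place of the gas phase lowers the barrier, counted from the separated molecules, by 1.7 kcal/mol. Then comes toluene. At B3LYP-D3(BJ)/def2-SVP, in electronic energy, a conductor-like polarizable continuum model of toluene in place of the gas phase lowers the barrier, counted from the separated molecules, by 1.1 kcal/mol. At B3LYP-D3(BJ)/def2-SVP, in electronic energy, the SMD (solvation model based on density) continuum model of toluene in place of the gas phase moves the barrier, counted from the separated molecules, by 0.4 kcal/mol: the two values count as about the same.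

Where does the step lead? The path closes with a reaction energy of -58.6 kcal/mol between the minima at the two ends of the path, in electronic energy at ωB97M-V/def2-TZVP//B3LYP-D3(BJ)/def2-SVP in the gas phase. The geometry method yields a reaction energy of -58.6 kcal/mol between the minima at the two ends of the path, in electronic energy at B3LYP-D3(BJ)/def2-SVP in the gas phase. The step also has a reaction energy of -52.2 kcal/mol between the separate, relaxed molecules of the two sides, in electronic energy at ωB97M-V/def2-TZVP//B3LYP-D3(BJ)/def2-SVP in the gas phase.

The blind forecast of -57.0 kcal/mol for the reaction energy in electronic energy between the separate, relaxed molecules of the two sides at ωB97M-V/def2-TZVP//B3LYP-D3(BJ)/def2-SVP in the gas phase proved 4.8 kcal/mol too low.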